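Here are two drawings for you to keep in view throughout: `[H]/N=[CH:13]/[CH:3](C)[CH2:9][CH:2]=O>>C[CH:3]=[CH2:9].[H]/N=[CH:13]/[CH:2]=O` is the first reaction, and `C=[CH:11][CH2:4][NH:5][CH:6]1OC1N>>N[C@H]1O[C-:6]1[NH+:5]=[CH2:4].C=[CH2:11]` is the second reaction.

Start with the first reaction. What goes in? Read `[H]/N=[CH:13]/[CH:3](C)[CH2:9][CH:2]=O` from left to right. You meet a nitrogen that bears a hydrogen and is double-bonded to C13, which makes an imine. Then comes C3, which carries a methyl group, then the methylene carbon C9, and at the end of the chain C2, the carbon of an aldehyde. That gives you four carbons in a row, with an imine at one end and an aldehyde at the other.

Now follow the bonds. C3-C13 breaks and C9-C2 breaks, and these are the two bonds that tie the central pair of carbons to the two ends of the chain. C2-C13 forms, which joins the imine carbon directly to the aldehyde carbon. C3-C9 rises to a double bond. The four atoms C2, C13, C3 and C9 form a ring at the transition state.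

Notice what stays put. The nitrogen keeps its hydrogen and its double bond to C13, the aldehyde keeps its carbon-oxygen double bond, and every hydrogen stays on the atom that bears it at the start. At the end you have propene, `[CH2:9]=[CH:3]C`, with the methyl group still on C3, and you have `[H]/N=[CH:13]/[CH:2]=O`, in which the imine and the aldehyde are bonded directly to each other.

The level is ωB97M-V/def2-TZVP on geometries from B3LYP-D3(BJ)/def2-SVP in the gas phase throughout; each barrier is counted from the minimum at the reactant end of the path. Temperature 298.15 K; zero-point and thermal terms from a frequency calculation at B3LYP-D3(BJ)/def2-SVP. The barrier of the first reaction, kind by kind, in kcal/mol: 83.0 (electronic energy), 80.5 (with zero-point energy), 80.1 (enthalpy), 81.3 (free energy, harmonic, 1 atm), 81.0 (free energy, low modes after Grimme, 1 M).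

The second reaction starts from `C=[CH:11][CH2:4][NH:5][CH:6]1OC1N`. At its left end stands a vinyl group, with C11 as the inner alkene carbon, and C11 is bonded to the methylene carbon C4. C4 is bonded to N5, a secondary amine nitrogen, and N5 is bonded to C6. C6 belongs to a three-membered ring of two carbons and an oxygen, an epoxide, and the other ring carbon bears an amino group.

Where does the hydrogen on C6 go? It goes to C11: C6-H6 breaks and C11-H6 forms. C4-C11 breaks in the same step, and C4-N5 rises to a double bond.

The vinyl group leaves with H6 as ethene, `C=C`. What stays with the ring is `N[C@H]1O[C-:6]1[NH+:5]=[CH2:4]`. There C6 bears a formal minus charge, while N5 keeps its hydrogen and bears a formal plus charge, and C4 is the methylene end of the double bond to N5. The epoxide ring and its amino group come through intact.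

The second reaction's barrier in kcal/mol: electronic energy 83.8; with zero-point energy 80.1; enthalpy 80.1; free energy (harmonic, 1 atm) 81.4; free energy (low modes after Grimme, 1 M) 80.6. From 1 atm to 1 M neither free-energy barrier moves: in each reaction one species becomes one saddle point. What is left of the last step once the standard state is set aside, -0.3 in the first reaction and -0.8 kcal/mol in the second, is the low modes' treatment after Grimme.

Go back to the drawings and read across them. Each reaction sets free an alkene: propene in the first reaction, ethene in the second reaction. The first reaction builds its alkene double bond out of a single bond of the chain, whereas the second reaction carries its alkene double bond in from the start, inside the vinyl group. The first reaction begins with an open chain and ends with open chains. The second reaction has the epoxide ring on both sides of the arrow. You see no formal charge anywhere in the first reaction, and in the second reaction formal charges of both signs appear at the end, on neighbouring atoms. Both reactants bear nitrogen and oxygen, though as different groups: an imine and an aldehyde in the first reaction, amines and a ring oxygen in the second reaction.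

Look once again at the atoms in the changing bonds of the two drawings: in the second reaction a hydrogen is among the atoms whose bonds form or break, in the first reaction none is; both start from one molecule and end as more than one; the two are paired because their electronic barriers lie within 5.0 kcal/mol, their heavy atoms within three, they share no molecule and are not of one class. In electronic energy and in free energy (low modes after Grimme, 1 M) alike the two barriers lie within 1.0 kcal/mol of each other. Zero-point energy gives +1.2, the step to enthalpy -0.4, the step to free energy -0.1 and the last step +0.5 kcal/mol to the first reaction's barrier less the second's: in sum +1.2 kcal/mol, from -0.8 kcal/mol in electronic energy to +0.4 kcal/mol in free energy (low modes after Grimme, 1 M); a plus raises the first reaction's barrier against the second's. No other step moves the gap as far as zero-point energy does; in 81 of every 100 pairs of this kind (a hydrogen at the changing bonds in one reaction alone; both from one molecule to more than one) chosen as this one is, computed alike, in which one step leads at all, the same step leads. Zero-point energy shifts the second reaction's barrier by -3.7 and the first reaction's by -2.5 kcal/mol; the lower of the two steps is the second reaction's.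

In the second reaction as drawn, C6-H6 is the bond from the ring carbon C6, which also bears N5, to its one hydrogen.

Counted off the drawings, the first reaction has nine bonds to hydrogen at its start and the second ten. The first reaction has nine modes above 2,500 cm-1 in the reactant and nine at the saddle point; the second has ten and nine; in both the first count equals the number of bonds to hydrogen atoms; in the second reaction one bond to hydrogen breaks, C6-H6, and one such mode is missing at the saddle point; in the first reaction none breaks and none is missing. The modes above 2,500 cm-1 move the first reaction's barrier by +0.5 and the second's by -3.9 kcal/mol: the second reaction's part is the lower; all other modes together move the first's by -3.0 and the second's by +0.2 kcal/mol. As in 82 of 100 pairs of this kind, the reaction with a hydrogen among the atoms whose bonds form or break has the lower zero-point step; this share is counted over all pairs of the kind, and asks only which zero-point step is the lower. Stretches of bonds to hydrogen make up the modes above 2,500 cm-1; the second reaction's saddle point has one such stretch fewer than the reactant, that of the bond to hydrogen that breaks, and that stretch's zero-point energy comes off the barrier; the modes above 2,500 cm-1 put 4.4 kcal/mol between the two zero-point steps, and all other modes together close 3.2 kcal/mol of that gap again.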